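`[F-:9].Cc1ccc(C[S@@+:6](C)[CH3:7])cc1`

F9-C7 has to form and C7-S6 has to break, and a careful reader accepts no other change until the drawing shows one. Here is the drawing: `[F-:9].Cc1ccc(C[S@@+:6](C)[CH3:7])cc1>>[F:9][CH3:7].Cc1ccc(C[S:6]C)cc1`. Read the left side atom by atom. The fluoride ion, F9, carries a negative formal charge. The cation has its positive formal charge on S6, and S6 holds three carbon groups. One is the methyl carbon C7, a second is another methyl group, and the third is a methylene group that joins S6 to a benzene ring. That six-membered ring bears a further methyl group, opposite the methylene group.

Now check the right side. One neutral molecule holds F9 on C7, and C7 carries three hydrogens on both sides of the arrow. The other neutral molecule keeps S6 with its remaining methyl group and its methylene group. The ring and its methyl group stand unchanged. So the drawing says this much: F9-C7 forms, C7-S6 breaks, and the two ions become two neutral molecules.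

The step drawn here, read from left to right, is a bimolecular nucleophilic substitution at an onium salt by an anion. Barriers are counted from the complex of the two partners; unless something else is named they are given in electronic energy, in a conductor-like polarizable continuum model of acetonitrile, at B3LYP-D3(BJ)/ma-def2-SVP (with p functions on hydrogen); the geometries were optimised in that medium too. Charges are IAO charges and bond orders are Wiberg bond orders in the IAO basis. The path has a single stage.

The atoms to watch are F9, C7 and S6. Where do they stand at the opening of the stretch in which these bonds change? The point at 1% of the stretch of the path in which the bonds change has an electronic energy at B3LYP-D3(BJ)/ma-def2-SVP (with p functions on hydrogen) in a conductor-like polarizable continuum model of acetonitrile of 8.0 kcal/mol above the complex of the two partners, with 2.37 Å for F9-C7 (bond order 0.06), 1.90 Å for C7-S6 (0.92). C7 remains the atom to watch: both bonds share it.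

Where does the transition state lie? The transition state comes at 43% of the stretch of the path in which the bonds change. How high does it stand? The calculation finds a barrier above the complex of the two partners, in electronic energy at B3LYP-D3(BJ)/ma-def2-SVP (with p functions on hydrogen) in a conductor-like polarizable continuum model of acetonitrile that comes to 19.7 kcal/mol. Beside it stands a barrier above the complex of the two partners, in electronic energy at ωB97M-V/def2-TZVP//B3LYP-D3(BJ)/ma-def2-SVP (with p functions on hydrogen) in a conductor-like polarizable continuum model of acetonitrile that comes to 23.0 kcal/mol. Is this transition state early, central or late? At the transition state the two forming and breaking bonds stand, on average, at 42% of their change in bond order; under 40% counts as early and over 60% as late, so it is central; the per cent of the stretch measures something else, the place on the way. And what do F9-C7 and C7-S6 measure at that very point? The point at 43% of the stretch of the path in which the bonds change has an electronic energy at B3LYP-D3(BJ)/ma-def2-SVP (with p functions on hydrogen) in a conductor-like polarizable continuum model of acetonitrile of 19.7 kcal/mol above the complex of the two partners, with 1.95 Å for F9-C7 (bond order 0.34), 2.28 Å for C7-S6 (0.54).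

The point at 43% of that stretch is not the path's end: its energy stands 27.3 kcal/mol above the minimum at the product end of the path. The path as a whole carries a -7.6 kcal/mol reaction energy between the minima at the two ends of the path, in electronic energy at B3LYP-D3(BJ)/ma-def2-SVP (with p functions on hydrogen) in a conductor-like polarizable continuum model of acetonitrile.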